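`CC(C)(C)/[CH:6]=[CH:5]/C(=[OH+])/[CH:1]=[CH:9]/F`

Start with the atoms around the reacting ends. On the left of the reaction, C6 carries a tert-butyl group and one hydrogen, and C9 carries a fluorine atom and one hydrogen. C5 and C1 each carry one hydrogen, and each stands next to the middle carbon of a chain of five carbons: C6, C5, the middle carbon, C1 and C9. That middle carbon holds the oxygen, and the oxygen carries a hydrogen and the formal positive charge. The whole reaction as drawn is `CC(C)(C)/[CH:6]=[CH:5]/C(=[OH+])/[CH:1]=[CH:9]/F>>CC(C)(C)[C@@H:6]1[CH+:5]C(O)=[CH:1][C@H:9]1F`.

The step drawn here, read from left to right, is a Nazarov cyclisation.

C6 and C9 are the two ends of that chain, and the drawing joins them, so a ring closes. The ring on the right has five members, all of them carbon. C6-C9 is the new bond. C6-C5 drops to a single bond, and C1-C9 drops to a single bond. The carbon-oxygen bond is drawn double on the left and single on the right, where the oxygen is part of a hydroxyl group. The middle carbon is drawn with a double bond to C1, and the formal positive charge is now drawn on C5. C6 and C9 are each drawn with a defined configuration on the right.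

To follow the path, two conventions are needed. For the energies, energies are given in electronic energy at B3LYP-D3(BJ)/def2-SVP in the gas phase, unless something else is named, and a barrier is counted from the minimum at the reactant end of the path. For the bonds, the bond orders are of Wiberg's kind, in the IAO basis. How long is the gap between C6 and C9 on the climb, and how high does the energy stand there? 26% into the stretch of the path in which the bonds change, the electronic energy at B3LYP-D3(BJ)/def2-SVP in the gas phase stands at 13.1 kcal/mol above the minimum at the reactant end of the path; C6-C9 is 2.49 Å long (bond order 0.11).

The new bond is the one to watch along the stretch. At what place does C6-C9 reach the middle of its change? C6-C9 reaches half of its change at 72% of the stretch of the path in which the bonds change.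

Where does the transition state lie? The transition state comes at 73% of that stretch. The atoms to look at there are C6 and C9 once more, in the new bond. 73% into the stretch of the path in which the bonds change, the electronic energy at B3LYP-D3(BJ)/def2-SVP in the gas phase stands at 22.3 kcal/mol above the minimum at the reactant end of the path; C6-C9 is 1.96 Å long (bond order 0.48). The point at 73% of that stretch is not the path's end: its energy stands 7.0 kcal/mol above the minimum at the product end of the path. The calculation gives a reaction energy of 15.3 kcal/mol in electronic energy between the minima at the two ends of the path at B3LYP-D3(BJ)/def2-SVP in the gas phase.

How high is the barrier of this step? The climb comes out as a barrier of 22.3 kcal/mol in electronic energy above the minimum at the reactant end of the path at B3LYP-D3(BJ)/def2-SVP in the gas phase. Beside it stands a barrier of 20.5 kcal/mol in electronic energy above the minimum at the reactant end of the path at ωB97M-V/def2-TZVP//B3LYP-D3(BJ)/def2-SVP in the gas phase.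

How far has the bond change come at the transition state? Judged by how far the bond change has come at the transition state, 52% (under 40% early, over 60% late), the transition state is central; the per cent of the stretch says where it lies on the way, which is another measure. The path has a single stage.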